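`C[CH:3]1[CH:6](C)[C:5]1(C)[CH:7]=O`

The bonds to be made and broken here, C3-C7, C5-C7 and C3-C6, are marked by the atom labels of the reaction `C[CH:3]1[CH:6](C)[C:5]1(C)[CH:7]=O>>C[CH:3]([CH:7]=O)/[C:5](C)=[CH:6]\C`. The class of this step gathers steps that start from one molecule, drawn from two public data sets and recomputed at one level, in each of which, as here, a carbon-carbon bond forms, two carbon-carbon bonds break and a carbon-carbon single bond becomes a double bond. In the steps of one class the same bonds change and the same ones share an atom; the members have at most 10 non-hydrogen atoms. The reactant is a cyclopropane whose three ring carbons are C3, C5 and C6. C3 bears a methyl group and a hydrogen, and C6 also bears a methyl group and a hydrogen. C5 is the fully substituted ring carbon: it carries a methyl group and a formyl group, which is attached through its carbon C7. The formyl carbon C7 is the atom that changes partners: C3-C7 forms and C5-C7 breaks. C3-C6 breaks as well, and the cyclopropane ring is opened. C5-C6 rises to a double bond. At the saddle point the reacting atoms C3, C7, C5 and C6 form a ring of four atoms. The product is an open-chain aldehyde. In it C3 bears the formyl group beside its methyl group and hydrogen, C5 bears a methyl group, and C6 bears a methyl group and a hydrogen. C3 and the methyl group on C6 are drawn on the same side of the new double bond. In this class one molecule passes through the saddle point; level, geometries and harmonic frequencies: B3LYP-D3(BJ)/def2-SVP, gas phase; both barriers count from the minimum at the reactant end of the path. A barrier with zero-point energy is the electronic barrier plus the change in the energy that vibrations retain at absolute zero. This step's barrier goes from 73.1 kcal/mol in electronic energy to 70.4 kcal/mol with zero-point energy: by -2.7 kcal/mol. 406 steps counted for the class: a median correction of -2.8 kcal/mol, four in five between -3.8 kcal/mol and -2.0 kcal/mol; this step's correction lies inside that range. To estimate a further step of this class, take 2.8 kcal/mol off its electronic barrier and expect to be within 1.0 kcal/mol, as for at least four in five counted steps. Here: 73.1 kcal/mol less 2.8 kcal/mol leaves 70.3 kcal/mol, against 70.4 kcal/mol computed: 0.1 kcal/mol apart, inside the margin.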